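`CC(=O)[N-:9][N+:1](C)=[CH2:8].FC(F)(F)[C:4]#[CH:5]`

One group changes, and I start there. The alkyne carbon C4 carries a trifluoromethyl group in `[CH:5]#[C:4]C(F)(F)F` and a methyl group in `[CH:5]#[C:4]C`. The partner `[CH2:8]=[N+:1](C)[N-:9]C(C)=O` is identical in both reactions. I draw the step. Two bonds form, C8-C5 and N9-C4. C8-N1 drops to a single bond. C5-C4 drops to a double bond. The trifluoromethyl member ends as `CC(=O)[N:9]1[C:4](C(F)(F)F)=[CH:5][CH2:8][N:1]1C`, the methyl member as `CC(=O)[N:9]1[C:4](C)=[CH:5][CH2:8][N:1]1C`. Each product holds a five-membered ring. So where does the group sit? Directly on C4, an atom that gains a bond in this step. That gives me my questions. How high is the barrier in each member? How long are the two forming bonds at each transition state? How evenly do they change? Where does each step end?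

I start with the barriers, and I need energies now. What follows is electronic energy at ωB97M-V/def2-TZVP on geometries from B3LYP-D3(BJ)/def2-SVP in the gas phase wherever nothing else is named, with each barrier counted from the separated molecules. In the calculation, from the methyl member to the trifluoromethyl member the barrier in electronic energy above the separated molecules at ωB97M-V/def2-TZVP//B3LYP-D3(BJ)/def2-SVP in the gas phase goes down by 4.0 kcal/mol, from 14.0 kcal/mol to 10.0 kcal/mol. I note the second pair of barriers too: the barrier in electronic energy above the separated molecules at B3LYP-D3(BJ)/def2-SVP in the gas phase for the methyl member, 8.8 kcal/mol, is higher than that for the trifluoromethyl member, 4.0 kcal/mol.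

I write those down and move on to the transition states. The changed group stands on C4. The bond to ask about now is N9-C4. How long is it in each member? N9-C4 at the transition state of the methyl member, 2.45 Å, is longer than that bond at the transition state of the trifluoromethyl member, 2.37 Å. I commit to that and take the other new bond, C8-C5, with C5 at the opposite end of the triple bond. How long is that one? C8-C5 at the transition state of the methyl member, 2.15 Å, is shorter than that bond at the transition state of the trifluoromethyl member, 2.25 Å.

Both lengths are on my page. Now the progress of the two bonds, and for that I need bond orders. Bond orders are Wiberg bond orders in the IAO basis, at B3LYP-D3(BJ)/def2-SVP. How far have C8-C5 and N9-C4 come in each member? The mean share of their change in bond order that the two forming bonds have made at the transition state of the methyl member, 26%, and that at the transition state of the trifluoromethyl member, 23%, are about the same. I write that down. How evenly do the two bonds change? The synchronicity at the transition state of the trifluoromethyl member, 0.83, is larger than that at the transition state of the methyl member, 0.73. And where on the path does each transition state stand? The transition state is early in both members.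

One question remains: where does each step end? As computed, the reaction energy in electronic energy between the separate, relaxed molecules of the two sides at ωB97M-V/def2-TZVP//B3LYP-D3(BJ)/def2-SVP in the gas phase for the trifluoromethyl member, -65.3 kcal/mol, is lower than that for the methyl member, -62.7 kcal/mol.

Now I go back to the group. Does the barrier go with the N9-C4 distance at the transition state?

In this pair the lower barrier in electronic energy above the separated molecules at ωB97M-V/def2-TZVP//B3LYP-D3(BJ)/def2-SVP in the gas phase goes with the shorter N9-C4 distance at the transition state.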